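In `c1cc([C:7](=[CH2:5])/[CH:1]=[CH:8]\[CH3:6])ccn1>>c1cc(/[C:7]([CH3:5])=[CH:1]/[CH:8]=[CH2:6])ccn1` one bond has to be made, H6-C5, and one has to be broken, H6-C6. The step drawn here, read from left to right, is a [1,5]-sigmatropic hydrogen shift.

Start with the molecule on the left, `[CH2:5]=[C:7](/[CH:1]=[CH:8]\[CH3:6])c1ccncc1`. It is a diene with a chain of five carbons, running C5, C7, C1, C8, C6, and a pyridine ring attached at C7. C5 is a methylene end, double-bonded to C7 and carrying two hydrogens. C6 is a methyl group on C8, and H6 is one of its three hydrogens. C1 and C8 are joined by the second double bond, and each of them carries one hydrogen. Across that C8-C1 double bond, C7 and C6 are drawn cis.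

The pyridine ring has six atoms, one of them nitrogen, and it is tied to the chain through the ring carbon across from that nitrogen. None of the ring's own bonds change. Along the chain, C7 is the one carbon that bears a group of this kind. It stands right next to C5, the carbon that receives H6, while C1 and C8 lie between it and C6, the carbon that gives H6 up. C5 and C6 themselves carry nothing but hydrogen and their chain neighbours.

Now move H6 from C6 to C5 and follow the double bonds. C6-C8 rises to a double bond, and C1-C7 rises to a double bond. C8-C1 drops to a single bond, and C7-C5 drops to a single bond. All of this belongs to the same step, and the carbon skeleton stays as it was.

What comes out is `[CH2:6]=[CH:8]/[CH:1]=[C:7](\[CH3:5])c1ccncc1`, again a diene with the same atoms. The two ends of the chain have traded roles: C6 is now the methylene end, double-bonded to C8, and C5 is now a methyl group on C7. The pyridine ring is still on C7. Across the C1-C7 double bond the ring and C8 are drawn trans, which puts C5 and C8 cis.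

At B3LYP-D3(BJ)/def2-SVP in the gas phase: electronic energies, counted from the minimum at the reactant end of the path; a bond's progress is the share made of its change in Wiberg bond order between the path's two ends. 32.4 kcal/mol up to the saddle point, -0.1 kcal/mol from end to end of the path. At the saddle point H6-C5 measures 1.43 Å (bond order 0.46) and H6-C6 measures 1.43 Å (bond order 0.46). The 508 steps of its class, computed alike, have a median of 49% for how far the two forming and breaking bonds have come at the saddle point, and eight of ten lie between 47% and 51%; here it is 50% on the mean: this step lies at the upper edge of that span. Of these steps the half with a reaction energy of -3.4 kcal/mol or under has its saddle points at a median of 49%, the other half at 50%: in this class the two halves do not part clearly; this step is of the half with the higher reaction energies. Three classes computed alike, in the order of their median reaction energies, each with that median and with the median of how far the bonds have come at its saddle points: 120 steps of the kind a 1,3-dipolar cycloaddition of an azomethine imine to an alkene: -37.5 kcal/mol, 31%; 195 steps of the kind a rearrangement of an isocyanide to a nitrile: -19.3 kcal/mol, 61%; this step's own class, 508 steps: -3.4 kcal/mol, 49%.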